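`O=[C:6]1[CH2:1][CH:9]=[C:8](Cl)[C@H:5](c2ccccc2)[O:2]1`

C5 carries a phenyl group and one hydrogen, is a stereocentre as drawn, and is bonded to the ring oxygen O2. Next door, C8 carries a chlorine atom and is joined by a double bond to C9, which has one hydrogen. C1 is a methylene group between C9 and the carbonyl carbon C6. C6 holds the carbonyl oxygen as well as O2, and that makes an ester group closed into a ring. The starting material is `O=C1CC=C(Cl)[C@H](c2ccccc2)O1`, or, with its reacting atoms labelled, `O=[C:6]1[CH2:1][CH:9]=[C:8](Cl)[C@H:5](c2ccccc2)[O:2]1`. Its ring has six members, five carbons and one oxygen, and the only groups on that ring are the chlorine, the phenyl group and the carbonyl oxygen.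

The reaction as drawn takes this ring apart: `O=[C:6]1[CH2:1][CH:9]=[C:8](Cl)[C@H:5](c2ccccc2)[O:2]1>>O=[C:6]=[O:2].Cl/[C:8]([CH:9]=[CH2:1])=[CH:5]\c1ccccc1`. Two ring bonds break and none forms: C1-C6 breaks, and C5-O2 breaks. C6 leaves the ring with its two oxygens, and O2-C6 rises to a double bond, which gives `O=C=O`. The four remaining ring carbons stay joined as an open chain, running from C1 through C9 and C8 to C5. Along that chain, C1-C9 rises to a double bond, C9-C8 drops to a single bond, and C8-C5 rises to a double bond. The product is the diene `C=C/C(Cl)=C/c1ccccc1`.

Every group stays on its carbon. The chlorine remains on C8, now an inner carbon of the diene. The phenyl group and the one hydrogen remain on C5, which is no longer a stereocentre and now stands at one end of the diene. C1 keeps its two hydrogens and becomes the methylene end at the other. The C8-C5 double bond is drawn with the chlorine and the phenyl group on the same side.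

55 reactions that we have computed ourselves make up a card of this reaction's class: each, as drawn, a retro-hetero-Diels-Alder loss of carbon dioxide from a 3,6-dihydro-2-pyranone to a diene, each with a path that joins its two ends; all of them are computed here along the path that forms the new stereogenic double bond in the (Z) form, and start from a 3,6-dihydro-2-pyranone with groups at position 6 and on the double bond. At ωB97M-V/def2-TZVP//B3LYP-D3(BJ)/def2-SVP in the gas phase, all energies are electronic; a barrier counts from the minimum at the reactant end of the path. On the card the middle eight tenths of the barriers run from 42.1 kcal/mol to 50.2 kcal/mol, around a median of 46.4 kcal/mol. The card's test on itself: each member is left out in turn and given the median of the others; the mean absolute error is 2.9 kcal/mol, and 31% of the estimates lie within two kcal/mol. For this reaction the estimate, the median of the other members, is 46.5 kcal/mol. The calculation gives a barrier of 42.1 kcal/mol. That lies at the lower edge of the span of the card's middle eight tenths. The estimate came out 4.4 kcal/mol too high, a miss larger than the card's mean error of 2.9 kcal/mol. At the saddle point, for C1-C6 eight of ten of the card's reactions have 1.72 Å to 1.79 Å, the card estimates 1.76 Å, and the calculation gives 1.72 Å; for C5-O2 eight of ten of the card's reactions have 2.19 Å to 2.29 Å, the card estimates 2.25 Å, and the calculation gives 2.22 Å. By how far its bonds have changed, this is a central transition state.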